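The reaction as drawn is `[CH:3]#[N+:4][S-:5].COC(=O)[C:9](C1CC1)=[O:7]>>COC(=O)[C@:9]1(C2CC2)[S:5][N:4]=[CH:3][O:7]1`. Partner A is `[CH:3]#[N+:4][S-:5]`, which bears C3, N4 and S5, and partner B is `COC(=O)[C:9](=[O:7])C1CC1`, which bears O7 and C9. C3 carries a hydrogen and N4, and S5 is bonded to N4 alone. C9 carries a three-membered carbon ring and the ester group, and it is doubly bonded to O7.

As drawn, from left to right, this step is a 1,3-dipolar cycloaddition of a nitrile sulfide to a carbonyl group.

Two bonds form, C3-O7 and S5-C9. In the same step, O7-C9 drops to a single bond and C3-N4 drops to a double bond. The product holds a five-membered ring. The drawing leaves open what the transition state looks like, which partner gives electrons and how high the climb is.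

What has to be known about the geometry? The optimised saddle point has 1.90 Å for C3-O7 and 2.74 Å for S5-C9 at the transition state. For comparison, the path ends with C3-O7 at 1.36 Å at the product end of the path and S5-C9 at 1.90 Å.

Distances need a second measure beside them. The charges are IAO charges and the bond orders are of Wiberg's kind, in the IAO basis, at B3LYP-D3(BJ)/def2-SVP. What bonding is present at the saddle point? The calculation finds a C3-O7 bond order of 0.35 at the transition state and an S5-C9 bond order of 0.26. The two drawn multiple bonds show a C3-N4 bond order of 2.27 and an O7-C9 bond order of 1.51. How far has each new bond come? C3-O7 stands at 33% of its change in bond order, and S5-C9 stands at 29% of its change in bond order. Does either bond stand ahead of the other? C3-O7 and S5-C9 are about equally far along at the transition state. And where does this point lie between the two ends? The two forming bonds have made 31% of their change in bond order on average at the transition state, and the transition state is early. How many stages does the path have? Along the path the bonds change in one stage.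

What motion carries the system across? The saddle point has a single imaginary frequency of 379i cm-1, and of the stretching of the two forming bonds in the imaginary mode, C3-O7 makes up 84%.

Which partner gives electrons? Partner A has given up 0.10 e of charge at the transition state, and partner B has taken up 0.10 e of charge at the transition state. What do the frontier orbitals of the separate molecules show? The gap from the HOMO of partner A to the LUMO of partner B at B3LYP-D3(BJ)/def2-SVP, 4.2 eV, is smaller than the gap from the HOMO of partner B to the LUMO of partner A at B3LYP-D3(BJ)/def2-SVP, 6.4 eV.

How high is the barrier, and does the figure stay put from one method to the next? What follows is electronic energy at ωB97X-D/def2-TZVP on geometries from B3LYP-D3(BJ)/def2-SVP in the gas phase, with each barrier counted from the separated molecules, wherever nothing else is named. With the saddle point and the minima on both sides kept as optimised at B3LYP-D3(BJ)/def2-SVP, the barrier in electronic energy above the separated molecules in the gas phase comes to 4.5 kcal/mol at ωB97M-V/def2-TZVP, 6.7 kcal/mol at ωB97X-D/6-311+G(d,p) and 7.7 kcal/mol at ωB97X-D/def2-TZVP.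

Where does the step end? The calculation closes it with a reaction energy that comes to -35.4 kcal/mol in electronic energy between the separate, relaxed molecules of the two sides at ωB97X-D/def2-TZVP//B3LYP-D3(BJ)/def2-SVP in the gas phase.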